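On seeing the structures, the forecaster thought of a ring closure in which both new bonds would be made in a single event. The reaction is `FC(F)(F)[C:2]([CH:9]=[CH2:6])=[CH2:8].CN(C)C(=O)[CH:4]=[CH2:5]>>CN(C)C(=O)[C@H:4]1[CH2:6][CH:9]=[C:2](C(F)(F)F)[CH2:8][CH2:5]1`. As drawn, C6-C4 forms and C8-C5 forms, and the product holds a six-membered ring. C2 carries the trifluoromethyl group and C4 carries the dimethylamide group. To fix the names, partner A is `[CH2:6]=[CH:9][C:2](=[CH2:8])C(F)(F)F`, which bears C2, C6, C8 and C9, and partner B is `[CH2:5]=[CH:4]C(=O)N(C)C`, which bears C4 and C5.

How high would the climb be? The forecaster reasoned that the nitrogen lone pair feeds the carbonyl of the amide, so that this alkene would be only weakly activated. It reasoned further that the trifluoromethyl group would pull down the filled orbital of the four-carbon partner and weaken the match between the two molecules. The forecaster concluded that both effects should push the barrier toward the upper range for ring closures of this kind.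

Which new bond would be the tighter one at the saddle point? The forecaster judged C5 to be the more electrophilic end of the alkene, so that C8-C5 should be the more advanced bond. It thought, however, that C8 next to the substituted C2 would be the less nucleophilic terminus, which should keep the two lengths fairly close. C8-C5 was expected to be the shorter of the two and C6-C4 the longer.

Where on the path would the saddle point sit? The forecaster argued from forming bonds of that length, from a step expected to release a moderate amount of energy, and from the barrier it expected. It concluded that the transition state should lie roughly midway, and its call was central.

Now to the computed geometry. The reacting atoms form a ring of six atoms at the transition state, in the endo arrangement with the amide carbonyl s-cis to the C4-C5 double bond, and the optimised saddle point carries a single imaginary frequency of 430i cm-1. The bond to the amide-bearing carbon comes out as C6-C4 at 2.48 Å at the transition state. On this distance, the forecast of 2.32 Å for C6-C4 was 0.16 Å too short.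

The other new bond joins the two methylene ends. Here the optimised structure has C8-C5 at 2.10 Å. The forecast of 2.18 Å for C8-C5 was 0.08 Å too long, which counts as a hit. The two lengths, however, lie further apart than the forecaster expected.

What does the climb cost? A convention is needed for the energies: barriers are counted from the separated molecules; unless something else is named they are given in electronic energy, in the gas phase, at M06-2X/def2-TZVP//B3LYP-D3(BJ)/def2-SVP. A split of the energy into parts is at hand for the geometry's own level, where the 18.5 kcal/mol of electronic energy to distort partner A, the 8.3 kcal/mol of electronic energy to distort partner B and the electronic interaction energy of -19.2 kcal/mol between them add up to the barrier of 7.6 kcal/mol in electronic energy above the separated molecules at B3LYP-D3(BJ)/def2-SVP in the gas phase. With the larger basis the calculation finds a barrier of 14.3 kcal/mol in electronic energy above the separated molecules at M06-2X/def2-TZVP//B3LYP-D3(BJ)/def2-SVP in the gas phase. For the height of the climb, the blind forecast of 20.0 kcal/mol for the barrier in electronic energy above the separated molecules at M06-2X/def2-TZVP//B3LYP-D3(BJ)/def2-SVP in the gas phase was 5.7 kcal/mol too high.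

The overall step comes with a -49.4 kcal/mol reaction energy in electronic energy between the separate, relaxed molecules of the two sides at M06-2X/def2-TZVP//B3LYP-D3(BJ)/def2-SVP in the gas phase.

How far have the bonds come at the saddle point? A word on the measures: bond orders are Wiberg bond orders in the IAO basis and charges are IAO charges, at B3LYP-D3(BJ)/def2-SVP. By these measures C6-C4 has made 26% of its change in bond order at the transition state, and C8-C5 has made 43% of its change in bond order. Over both, the two forming bonds have made 34% of their change in bond order on average. As to the place of the saddle point on the path, the blind forecast that the transition state would be central does not hold: the transition state is early.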